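Which number is "the barrier" of this step, when one saddle point can be quoted in so many ways?

Begin with the drawing: `C1COC([C:5]#[N+:7][S-:4])O1.CC(C)(C)[C:1]#[CH:8]>>CC(C)(C)[c:1]1[c:5](C2OCCO2)[n:7][s:4][cH:8]1`. The nitrile sulfide `[S-:4][N+:7]#[C:5]C1OCCO1` carries the dioxolane ring on C5, and C5 is joined through N7 to S4. The alkyne `[CH:8]#[C:1]C(C)(C)C` carries the tert-butyl group on C1 and a hydrogen on C8. Two bonds form, C5-C1 and S4-C8, and they close the isothiazole ring.

As drawn, from left to right, this step is a 1,3-dipolar cycloaddition of a nitrile sulfide to an alkyne.

From these structures the forecaster reasoned that the dipole was fragile and high in energy, with a weak nitrogen-sulfur bond. It expected a very reactive partner. The forecaster judged that neither the dioxolane group nor the tert-butyl group would raise the barrier appreciably, since the sulfur end approached the unsubstituted carbon. For the overall energy, the forecaster reasoned that two pi bonds were traded for two sigma bonds. It expected the stabilisation of the new ring and the relief of the dipole's instability to add to that.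

Now to the calculation. What follows is electronic energy at ωB97M-V/def2-TZVP on geometries from B3LYP-D3(BJ)/def2-SVP in the gas phase wherever nothing else is named, with each barrier counted from the separated molecules. The saddle point lies at a barrier of 13.4 kcal/mol in electronic energy above the separated molecules at ωB97M-V/def2-TZVP//B3LYP-D3(BJ)/def2-SVP in the gas phase. The blind forecast of 11.0 kcal/mol for the barrier in electronic energy above the separated molecules at ωB97M-V/def2-TZVP//B3LYP-D3(BJ)/def2-SVP in the gas phase was 2.4 kcal/mol too low.

That is the bare electronic energy, and other kinds of energy can be quoted for the same point. Next in line comes a barrier of 14.2 kcal/mol in electronic energy with zero-point energy above the separated molecules at ωB97M-V/def2-TZVP//B3LYP-D3(BJ)/def2-SVP in the gas phase. Then comes a barrier of 13.9 kcal/mol in enthalpy above the separated molecules at ωB97M-V/def2-TZVP//B3LYP-D3(BJ)/def2-SVP in the gas phase.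

The free energy of activation is the difference in Gibbs free energy between the saddle point and the separated reactants, at a stated temperature and standard state.

Its first form is a barrier of 27.0 kcal/mol in free energy (harmonic, 1 atm) above the separated molecules at ωB97M-V/def2-TZVP//B3LYP-D3(BJ)/def2-SVP in the gas phase. A second treatment of the low modes brings a barrier of 27.4 kcal/mol in free energy (low modes after Grimme, 1 atm) above the separated molecules at ωB97M-V/def2-TZVP//B3LYP-D3(BJ)/def2-SVP in the gas phase. The standard state is the remaining choice, and it yields a barrier of 25.1 kcal/mol in free energy (harmonic, 1 M) above the separated molecules at ωB97M-V/def2-TZVP//B3LYP-D3(BJ)/def2-SVP in the gas phase. The companion figure is a barrier of 25.5 kcal/mol in free energy (low modes after Grimme, 1 M) above the separated molecules at ωB97M-V/def2-TZVP//B3LYP-D3(BJ)/def2-SVP in the gas phase.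

Now keep the geometries and vary the method. With the saddle point and the minima on both sides kept as optimised at B3LYP-D3(BJ)/def2-SVP, the barrier in electronic energy above the separated molecules in the gas phase comes to 8.3 kcal/mol at B3LYP-D3(BJ)/def2-SVP, 17.6 kcal/mol at B3LYP/6-31G(d), 8.0 kcal/mol at B3LYP-D3(BJ)/6-31G(d) and 13.4 kcal/mol at ωB97M-V/def2-TZVP. In electronic energy in the gas phase, the change from B3LYP-D3(BJ)/def2-SVP to B3LYP/6-31G(d)//B3LYP-D3(BJ)/def2-SVP raises the barrier, counted from the separated molecules, by 9.3 kcal/mol. Likewise, in electronic energy in the gas phase, the change from B3LYP-D3(BJ)/def2-SVP to B3LYP-D3(BJ)/6-31G(d)//B3LYP-D3(BJ)/def2-SVP moves the barrier, counted from the separated molecules, by 0.2 kcal/mol, which counts as about the same.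

Continuum solvent comes last. Going from the gas phase to a conductor-like polarizable continuum model of acetonitrile at B3LYP-D3(BJ)/def2-SVP, in electronic energy, raises the barrier, counted from the separated molecules, by 3.2 kcal/mol, and going from the gas phase to the SMD (solvation model based on density) continuum model of acetonitrile at B3LYP-D3(BJ)/def2-SVP, in electronic energy, raises the barrier, counted from the separated molecules, by 3.4 kcal/mol. Likewise, going from the gas phase to a conductor-like polarizable continuum model of toluene at B3LYP-D3(BJ)/def2-SVP, in electronic energy, raises the barrier, counted from the separated molecules, by 1.7 kcal/mol, and going from the gas phase to the SMD (solvation model based on density) continuum model of toluene at B3LYP-D3(BJ)/def2-SVP, in electronic energy, raises the barrier, counted from the separated molecules, by 2.6 kcal/mol.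

That leaves the place where the step leads. The step has a reaction energy in electronic energy between the minima at the two ends of the path at ωB97M-V/def2-TZVP//B3LYP-D3(BJ)/def2-SVP in the gas phase that comes to -81.2 kcal/mol. It also has a reaction energy in electronic energy between the minima at the two ends of the path at B3LYP-D3(BJ)/def2-SVP in the gas phase that comes to -73.8 kcal/mol. The two sides show a reaction energy in electronic energy between the separate, relaxed molecules of the two sides at ωB97M-V/def2-TZVP//B3LYP-D3(BJ)/def2-SVP in the gas phase that comes to -87.0 kcal/mol. The blind forecast of -68.0 kcal/mol for the reaction energy in electronic energy between the separate, relaxed molecules of the two sides at ωB97M-V/def2-TZVP//B3LYP-D3(BJ)/def2-SVP in the gas phase was 19.0 kcal/mol too high.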